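`C/[C:1](c1ccc(Cl)cc1)=[S+:2]\[O-:9].C[C:4]#[C:3]Br>>C[C@@:1]1(c2ccc(Cl)cc2)[S:2][O:9][C:3](Br)=[C:4]1C`

`C/[C:1](c1c(F)c(F)c(F)c(F)c1F)=[S+:2]\[O-:9].C[C:4]#[C:3]Br>>C[C@@:1]1(c2c(F)c(F)c(F)c(F)c2F)[S:2][O:9][C:3](Br)=[C:4]1C`

Taken from left to right as drawn, the one reaction is a 1,3-dipolar cycloaddition of a sulfine (a thiocarbonyl oxide) to an alkyne and so is the other.

Same in both reactions: the alkyne, with bromine on C3 and a methyl group on C4, and the sulfine core, where C1 carries a methyl group and is double-bonded to S2, and S2 carries O9, with a formal plus on S2 and a formal minus on O9. Each left-hand side is two molecules, the sulfine and the alkyne. Each right-hand side is one molecule, neutral as drawn, with a five-membered ring running C1, S2, O9, C3, C4.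

For the 4-chlorophenyl member and the pentafluorophenyl member alike, two bonds form: C1-C4 and O9-C3. C1-S2 drops to a single bond. C4-C3, a triple bond on the left, is a double bond on the right. The formal charges on S2 and O9 are gone.

The one changed group is the aryl ring on C1: 4-chlorophenyl in the 4-chlorophenyl member, pentafluorophenyl in the pentafluorophenyl member. On both sides it sits directly on C1, an atom whose bonds change. On the left C1 is the sulfine carbon; on the right it is the ring carbon that also holds S2, C4 and the methyl group. The chlorine stands opposite the attachment point on the aryl ring; the five fluorines fill all its other positions.

Two reaction energies within 1.0 kcal/mol of each other are too close to call; otherwise the more negative one is named as the lower; right-hand side less left-hand side, taken between the separate, relaxed molecules of the two sides: that is either member's reaction energy; the level B3LYP-D3(BJ)/def2-SVP and the gas phase are common to the four reaction energies; the four numbers rest on the structures optimised at B3LYP-D3(BJ)/def2-SVP, on which the harmonic frequencies are computed at the same level; free energy is meant at 298.15 K, with each molecule as an ideal gas at 1 atm; both reactions join two molecules into one; the entropy lost with the free motion of two molecules enters only the free energy, with a plus sign.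

The 4-chlorophenyl member's reaction energy in electronic energy amounts to -58.4 kcal/mol, the pentafluorophenyl member's to -58.0 kcal/mol, 0.4 kcal/mol from each other: no lower member is named.

In free energy, -42.1 kcal/mol is computed as the reaction energy of the 4-chlorophenyl member, -40.6 kcal/mol as that of the pentafluorophenyl member; the difference comes to 1.5 kcal/mol, and the lower value belongs to the 4-chlorophenyl member.

Run the pentafluorophenyl member's reaction forwards and the 4-chlorophenyl member's backwards, on paper: the energy of that exchange is the pentafluorophenyl member's reaction energy less the 4-chlorophenyl member's.

On going from electronic energy to free energy the reaction energy of the 4-chlorophenyl member shifts by +16.3 kcal/mol, the one of the pentafluorophenyl member by +17.4 kcal/mol; the difference reads +0.4 kcal/mol in electronic energy and +1.5 kcal/mol in free energy and so changes by 1.1 kcal/mol.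

In this class, where 566 pairs of 461 reactions are counted, signs aside, the median is 17.2 kcal/mol for a reaction energy's shift and 0.6 kcal/mol for a difference's change, and 1.0 kcal/mol bounds the change in eight pairs out of ten; a lower member can be named in electronic energy in 435 pairs: in free energy the same member is lower in 403, the other in none, and the call is too close in 32; this pair was itself counted.

In the case of one more pair from this class, carry the difference in electronic energy over unchanged; eight times out of ten the difference in free energy lies within 1.0 kcal/mol of that; of the 435 ranked pairs the ranking survives in 403; the 0.6 kcal/mol of a difference compares with 17.2 kcal/mol for a reaction energy on its own: at least double; whether the harmonic treatment is right in itself, these counts do not say.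

This pair: a change of 1.1 kcal/mol in the difference, outside the 1.0 kcal/mol that covers eight pairs in ten; no ranking can be given in electronic energy; in free energy the 4-chlorophenyl member is the lower.

How often such an estimate holds was counted on some computed cases of the class; for further cases it may hold less often.

Oxidised sulfur needs a larger basis than def2-SVP. With the geometries unchanged, a better level, ωB97M-V/def2-TZVP, gives electronic reaction energies of -50.8 kcal/mol for the 4-chlorophenyl member and -49.4 kcal/mol for the pentafluorophenyl member. By those values the 4-chlorophenyl member has the lower reaction energy.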